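Two bonds carry the step in `CCC(=O)[C@H:6]([CH:9]=[CH2:8])[O:4][C:1](C)=[CH2:5]`: C5-C8 forms between the two methylene ends, and O4-C6 breaks. The remaining four bonds of the reacting chain change their order. C1-O4 rises to a double bond and becomes the ketone group of `CCC(=O)/[CH:6]=[CH:9]/[CH2:8][CH2:5][C:1](C)=[O:4]`, C6-C9 rises to a double bond, C5-C1 drops to a single bond, and C9-C8 drops to a single bond. At the transition state the reacting atoms form a ring of six atoms in a chair shape. One molecule rearranges, and there is one saddle point. How high does that saddle point lie, and what has to be named along with the number? The convention comes before any value: barriers are counted from the reactant at its lowest located minimum; unless something else is named they are given in electronic energy, in the gas phase, at ωB97M-V/def2-TZVP//B3LYP-D3(BJ)/def2-SVP. On that footing the calculation finds a barrier of 31.1 kcal/mol in electronic energy above the reactant at its lowest located minimum at ωB97M-V/def2-TZVP//B3LYP-D3(BJ)/def2-SVP in the gas phase. What does each further kind of energy do to this value? Zero-point energy is the vibrational energy that a molecule keeps even in its lowest quantum state, so reactant and saddle point each carry their own amount. For this rearrangement, going from electronic energy to electronic energy with zero-point energy at B3LYP-D3(BJ)/def2-SVP in the gas phase lowers the barrier, counted from the reactant at its lowest located minimum, by 1.1 kcal/mol. The corrected climb comes out as a barrier of 30.0 kcal/mol in electronic energy with zero-point energy above the reactant at its lowest located minimum at ωB97M-V/def2-TZVP//B3LYP-D3(BJ)/def2-SVP in the gas phase. Thermal terms come next, and going from electronic energy to enthalpy at B3LYP-D3(BJ)/def2-SVP in the gas phase lowers the barrier, counted from the reactant at its lowest located minimum, by 1.5 kcal/mol. The enthalpy count is a barrier of 29.6 kcal/mol in enthalpy above the reactant at its lowest located minimum at ωB97M-V/def2-TZVP//B3LYP-D3(BJ)/def2-SVP in the gas phase. For the harmonic free energy, going from electronic energy to free energy (harmonic, 1 atm) at B3LYP-D3(BJ)/def2-SVP in the gas phase moves the barrier, counted from the reactant at its lowest located minimum, by 0.2 kcal/mol, which counts as about the same. The saddle point then stands at a barrier of 30.9 kcal/mol in free energy (harmonic, 1 atm) above the reactant at its lowest located minimum at ωB97M-V/def2-TZVP//B3LYP-D3(BJ)/def2-SVP in the gas phase. How are the softest vibrations treated? With the other treatment, going from electronic energy to free energy (low modes after Grimme, 1 atm) at B3LYP-D3(BJ)/def2-SVP in the gas phase moves the barrier, counted from the reactant at its lowest located minimum, by 0.7 kcal/mol, which counts as about the same. The starting point of the count is a separate matter. Which minimum serves as the zero? The path that leads back from the saddle point ends in a minimum of its own. For this rearrangement the computed value is a barrier of 26.7 kcal/mol in electronic energy above the minimum at the reactant end of the path at ωB97M-V/def2-TZVP//B3LYP-D3(BJ)/def2-SVP in the gas phase. The standard state remains, and for it the optimised structures yield a barrier of 30.4 kcal/mol in free energy (low modes after Grimme, 1 M) above the reactant at its lowest located minimum at ωB97M-V/def2-TZVP//B3LYP-D3(BJ)/def2-SVP in the gas phase.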